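`c1ccc([C:6]#[N+:3][S-:4])cc1.c1coc([C:7]#[CH:2])c1>>c1ccc(-[c:6]2[n:3][s:4][cH:2][c:7]2-c2ccco2)cc1`

`c1ccc([C:6]#[N+:3][S-:4])cc1.C1CC1[C:7]#[CH:2]>>c1ccc(-[c:6]2[n:3][s:4][cH:2][c:7]2C2CC2)cc1`

Each of the two reactions drawn here, read from left to right, is a 1,3-dipolar cycloaddition of a nitrile sulfide to an alkyne.

One change separates the two drawings: the group on C7, a 2-furyl ring in the 2-furyl member and a cyclopropyl ring in the cyclopropyl member. C7 is a reacting atom, one end of the new C6-C7 bond, and the changed group stands directly on it.

Everything else is shared. The dipole is the same molecule in both: a phenyl ring on C6, C6 triple-bonded to N3, and N3 bonded to S4, with the formal plus charge on N3 and the formal minus charge on S4. The partner is a terminal alkyne: C7 is triple-bonded to C2, and C2 carries a hydrogen.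

The 2-furyl group is a ring of five atoms, four carbons and one oxygen, attached through the carbon next to the oxygen. The cyclopropyl group is a saturated ring of three carbons.

Two bonds form, C6-C7 and S4-C2, and no bond breaks as drawn. C6-N3 and C7-C2 are drawn as triple bonds in the reactants and as ring bonds in the products.

The product of each member contains a new ring of five atoms. Going round that ring: C6, N3, S4, C2, C7. The phenyl ring stays on C6, the varied group on C7 and the hydrogen on C2.

Both members' barriers are counted from the separated molecules; no structure is optimised anew for either level: the geometries are those of B3LYP-D3(BJ)/def2-SVP; no lower barrier is named where the two lie within 1.0 kcal/mol; every barrier below is an electronic energy in the gas phase.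

The barriers at B3LYP/def2-SVP are 17.5 kcal/mol for the 2-furyl member and 18.0 kcal/mol for the cyclopropyl member, a gap of 0.5 kcal/mol: too close to call.

At B3LYP-D3(BJ)/def2-SVP, the 2-furyl member has a barrier of 6.3 kcal/mol and the cyclopropyl member one of 8.8 kcal/mol, a gap of 2.5 kcal/mol with the 2-furyl member as the lower.

The change from B3LYP/def2-SVP to B3LYP-D3(BJ)/def2-SVP moves the 2-furyl member's barrier by -11.2 kcal/mol and the cyclopropyl member's by -9.2 kcal/mol: the gap (the cyclopropyl member's barrier less the 2-furyl member's) goes from +0.5 kcal/mol to +2.5 kcal/mol and so moves by 2.0 kcal/mol.

Across 343 counted pairs of 273 reactions in this class, the same change of level moves a barrier by 7.8 kcal/mol in the median and a pair's gap by 0.3 kcal/mol, sizes without sign; eight of ten gaps move by 0.9 kcal/mol or less; among the 128 pairs with a called gap at B3LYP/def2-SVP the order is the same at B3LYP-D3(BJ)/def2-SVP for 87, the other way round for 10 and too close to call for 31; the count takes in this pair too.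

With a further pair of the class in view, the gap at B3LYP-D3(BJ)/def2-SVP is estimated as the gap at B3LYP/def2-SVP, plus or minus 0.9 kcal/mol in eight cases of ten; against a gap's 0.3 kcal/mol, a barrier's own median move is 7.8 kcal/mol: twice as much or more; these numbers are on the change of level alone, not on how true either level is.

For this pair the gap's move is 2.0 kcal/mol: beyond the 0.9 kcal/mol that covers eight cases of ten; the order of the two is too close to call at B3LYP/def2-SVP and called at B3LYP-D3(BJ)/def2-SVP, with the 2-furyl member the lower.

How often such an estimate holds was counted on some computed cases of the class; for further cases it may hold less often.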